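Two bonds are at stake in `[C:6](=O)(C(C(F)(C(F)(F)F)F)(F)F)[O-:3].c1(F)ccc(cc1)[CH2:5][Br:9]>>FC(C(F)(F)C(F)([C:6]([O:3][CH2:5]c1ccc(F)cc1)=O)F)(F)F.[Br-:9]`: O3-C5 forms and C5-Br9 breaks. The step is a substitution of halide by a carboxylate. What can be read from the structures alone? C5 is a methylene carbon that carries Br9 and a benzene ring, and that ring has a fluorine para to C5. O3 bears the formal negative charge and sits on C6. C6 also carries a doubly bonded oxygen and a chain of three carbons with seven fluorines on them. None of this says how the two changes stand against each other at the saddle point, so that has to be asked.

To judge any stretch, a yardstick is needed: the computation returns C5-Br9 at 1.98 Å in the path's first minimum. The yardstick for O3-C5 is an O3-C5 distance of 1.48 Å in the path's last minimum. And where do these atoms stand at the transition state? The computed structure has O3-C5 at 2.01 Å and C5-Br9 at 2.54 Å in the transition structure.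

Distances leave open how much bonding each pair of atoms shares. Here, the charges and the Wiberg bond orders stem from GFN2-xTB. The same structure carries an O3-C5 bond order of 0.27 at the saddle and a C5-Br9 bond order of 0.49. The drawing shows C6-O3 as single on both sides of the arrow. What is its computed bond order? It stands at a C6-O3 bond order of 1.44.

Which partner has given charge to the other? The carboxylate has given up charge at the transition state, and the fluorobenzyl bromide has taken up charge at the saddle point.

One question remains: how high is the climb? Both energies and geometries stem from OrbMol v2, a neural network potential. For the height, note that barriers start from the complex of the two partners, in gas-phase electronic energy, except where stated. This step comes out with a barrier of 15.8 kcal/mol. The path started from one starting conformer. The potential was fitted to ωB97M-V with def2-TZVPD.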